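Which bonds have to be made, and which broken, in `[CH:1]#[N+:5][CH2-:7].CO[C:3]#[C:9]C>>CO[C:3]1=[C:9](C)[CH:1]=[N:5][CH2:7]1`? As drawn, from left to right, this step is a 1,3-dipolar cycloaddition of a nitrile ylide to an alkyne.

C1-C9 and C7-C3 are the two bonds to be made, and no pair of atoms comes apart.

What does each partner bring to these bonds? In the ylide `[CH:1]#[N+:5][CH2-:7]`, C1 bears one hydrogen and a triple bond to N5, which carries the positive charge. C7, the methylene end bound to N5, carries the negative charge. In the alkyne `CO[C:3]#[C:9]C`, the triple bond joins C3, bearing a methoxy group, to C9, bearing a methyl group.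

What is new in the product? `CO[C:3]1=[C:9](C)[CH:1]=[N:5][CH2:7]1` is a neutral five-membered ring with one nitrogen. In it C3 and C9 share a double bond, as do C1 and N5.

Both barriers are electronic energies in the gas phase, counted from the complex of the two partners, on geometries from B3LYP-D3(BJ)/def2-SVP.

This step's barrier is 15.7 kcal/mol at B3LYP/def2-SVP and 13.5 kcal/mol at B3LYP-D3(BJ)/def2-SVP: it moves by -2.2 kcal/mol. In its class 61 steps are computed alike, median move -1.7 kcal/mol; eight of ten moves range from -2.8 kcal/mol to +0.2 kcal/mol: this step lies inside that span. Here the allowance outweighs the class's median move, -1.7 kcal/mol; take the barrier at B3LYP/def2-SVP of a next step computed alike and add the median of its class; the barrier at B3LYP-D3(BJ)/def2-SVP should lie within 1.9 kcal/mol of that: eight of ten or more of the counted steps lay inside. This step's own barriers, 15.7 kcal/mol at B3LYP/def2-SVP and 13.5 kcal/mol at B3LYP-D3(BJ)/def2-SVP, differ by 2.2 kcal/mol; with the median added the sum reads 14.0 kcal/mol and misses by 0.5 kcal/mol: within the allowance. This step is one of the 61 steps counted.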